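`CC(C)(C)O[C@H:8]1[CH:4]=[CH:3][CH2:9]1>>CC(C)(C)O/[CH:8]=[CH:4]/[CH:3]=[CH2:9]`

`FC(F)[C@@H:8]1[CH:4]=[CH:3][CH2:9]1>>FC(F)/[CH:8]=[CH:4]/[CH:3]=[CH2:9]`

Taken from left to right as drawn, the one reaction is an electrocyclic ring opening of a cyclobutene and so is the other.

Both reactions share one frame: on the left-hand side a four-membered carbon ring with one group on it, on the right-hand side an open chain of four carbons with that group on it. The ring on the left-hand side runs C8, C4, C3, C9 and back to C8; the chain on the right-hand side runs C8, C4, C3, C9. In both, C8-C9 breaks. C8-C4 rises to a double bond and C3-C9 rises to a double bond, while C4-C3 drops to a single bond. The one group that is changed sits on C8. In the tert-butoxy member it is a tert-butoxy group, bound to C8 through its oxygen; in the difluoromethyl member it is a difluoromethyl group, bound to C8 through its own carbon. On both sides of each reaction the group stands directly on C8, an atom whose bonds change: an end of the broken bond on the left-hand side, an end of a double bond on the right-hand side.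

Two reaction energies within 1.0 kcal/mol of each other are too close to call; otherwise the more negative one is named as the lower; right-hand side less left-hand side, taken between the reactant and the product, each at its lowest located minimum: that is either member's reaction energy; in the solvent model no structure is relaxed again: reactants and products stand as optimised in the gas phase; the level B3LYP-D3(BJ)/def2-SVP and electronic energy are common to the four reaction energies.

In the gas phase the tert-butoxy member shows a reaction energy of -17.0 kcal/mol, the difluoromethyl member one of -10.6 kcal/mol; the two differ by 6.4 kcal/mol, with the tert-butoxy member the lower.

In a conductor-like polarizable continuum model of toluene, -17.7 kcal/mol is computed as the reaction energy of the tert-butoxy member, -11.2 kcal/mol as that of the difluoromethyl member; the two differ by 6.5 kcal/mol, with the tert-butoxy member the lower.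

The difluoromethyl member's reaction energy less the tert-butoxy member's equals the energy of an exchange on paper, in which the difluoromethyl member's reaction runs forwards and the tert-butoxy member's backwards.

The step from the gas phase to the conductor-like model of toluene changes the reaction energy of the tert-butoxy member by -0.7 kcal/mol and that of the difluoromethyl member by -0.6 kcal/mol: the difference goes from +6.4 kcal/mol to +6.5 kcal/mol, a change of 0.1 kcal/mol.

Within the class (177 counted pairs from 120 reactions), a pair's difference changes by a median of 0.2 kcal/mol, against 0.4 kcal/mol for a reaction energy alone, both as sizes; in eight pairs out of ten the change is 0.4 kcal/mol or less; a lower member can be named in the gas phase in 114 pairs: in the conductor-like model of toluene the same member is lower in 108, the other in none, and the call is too close in 6; this pair was itself counted.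

In the case of one more pair from this class, no correction is applied: the difference in the gas phase is taken over in the conductor-like model of toluene, and eight times out of ten that misses by 0.4 kcal/mol or less; in 108 of the 114 ranked pairs the lower member stays the same; for a single reaction energy the median shift is 0.4 kcal/mol, two times the difference's 0.2 kcal/mol or more; whether the continuum model is right in itself, these counts do not say.

In this pair the difference changes by 0.1 kcal/mol, within the rule's 0.4 kcal/mol; and the tert-butoxy member keeps the lower reaction energy from the gas phase to the conductor-like model of toluene.

How often such an estimate holds was counted on some computed cases of the class; for further cases it may hold less often.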